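`O=c1o[cH:4][cH:6][cH:3][c:7]1C(F)(F)F.c1coc([C:5]#[CH:2])c1`

We change one thing between these two reactions: the group on C5 of the alkyne partner. On the board we have the 2-furyl member, `O=c1o[cH:4][cH:6][cH:3][c:7]1C(F)(F)F.c1coc([C:5]#[CH:2])c1>>O=C1O[C@@H:4]2[CH:6]=[CH:3][C@@:7]1(C(F)(F)F)[CH:2]=[C:5]2c1ccco1`, and next to it the trifluoromethyl member, `O=c1o[cH:4][cH:6][cH:3][c:7]1C(F)(F)F.FC(F)(F)[C:5]#[CH:2]>>O=C1O[C@H:4]2[CH:6]=[CH:3][C@:7]1(C(F)(F)F)[CH:2]=[C:5]2C(F)(F)F`. The ring partner, `O=c1o[cH:4][cH:6][cH:3][c:7]1C(F)(F)F`, is the same in both. In that ring, C7 carries a trifluoromethyl group of its own, and C4 is bonded to the ring oxygen. Reading across the arrow, two bonds form, C7-C2 and C4-C5. The group we swap therefore sits directly on an atom that gains a bond, and C2, the other alkyne carbon, is its neighbour.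

That leaves us with some open questions. What does the swap do to the barrier? Does one new bond run ahead of the other in either member? Where on the reacting atoms does the swap show up?

We need a convention for the energies: the level is ωB97M-V/def2-TZVP//B3LYP-D3(BJ)/def2-SVP in the gas phase and the energies are given in electronic energy, unless something else is named; a barrier is counted from the separated molecules. For the barrier, the calculation tells us that going from the trifluoromethyl member to the 2-furyl member raises the barrier in electronic energy above the separated molecules at ωB97M-V/def2-TZVP//B3LYP-D3(BJ)/def2-SVP in the gas phase by 1.9 kcal/mol, from 18.9 kcal/mol to 20.8 kcal/mol.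

Now we look at each transition state in turn, and for that we need the bond orders are of Wiberg's kind, in the IAO basis and the charges are IAO charges, at B3LYP-D3(BJ)/def2-SVP. The swapped group stands on C5, and the bond to ask about is C4-C5, along with its partner C7-C2. In the computed structures, at the transition state of the trifluoromethyl member, C4-C5 and C7-C2 are about equally far along, and at the transition state of the 2-furyl member, C4-C5 and C7-C2 are about equally far along. On position along the path, the transition state is early in both members. Placing the two structures side by side, the two members are about the same in the share of its change in bond order that C7-C2 has made, the share of its change in bond order that C4-C5 has made, the charge on C7 and the charge on C4, all at the transition state.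

Where does each step end? For the products, the reaction energy in electronic energy between the separate, relaxed molecules of the two sides at ωB97M-V/def2-TZVP//B3LYP-D3(BJ)/def2-SVP in the gas phase for the 2-furyl member, -42.1 kcal/mol, is higher than that for the trifluoromethyl member, -45.9 kcal/mol.

Back at the transition states, we still have the two alkyne carbons to compare. We start with C5, the carbon that carries the group: the charge on C5 at the transition state of the trifluoromethyl member, -0.11 e, is more negative than that at the transition state of the 2-furyl member, -0.06 e. Then we turn to its neighbour C2, where the charge on C2 at the transition state of the 2-furyl member, -0.18 e, is more negative than that at the transition state of the trifluoromethyl member, -0.13 e.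

Which charge goes along with the barrier in this pair?

In this pair the lower barrier in electronic energy above the separated molecules at ωB97M-V/def2-TZVP//B3LYP-D3(BJ)/def2-SVP in the gas phase goes with the less negative charge on C2 at the transition state.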